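`CC(C)[CH:1]([O:8][C:3](C)=O)[NH2:2]`

Four bonds carry this step. C3-N2 forms, O8-C3 breaks, C1-N2 breaks, and C1-O8 rises to a double bond. In the starting ester `CC(C)[CH:1]([O:8][C:3](C)=O)[NH2:2]` the carbon C1 holds an isopropyl group, the amino nitrogen N2 and the ester oxygen O8, and O8 in turn is tied to the acyl carbon C3. The acyl group passes from oxygen to nitrogen, and the molecule parts into the amide `C[C:3](=O)[NH2:2]` and the aldehyde `CC(C)[CH:1]=[O:8]`. At the saddle point the reacting atoms C1, N2, C3 and O8 form a ring of four atoms.

The saddle point and the minima on both sides of it were optimised at B3LYP-D3(BJ)/def2-SVP in the gas phase; each other level treated below is a single point on those structures. How high is the barrier of this acyl transfer, and by how much does the number differ from one level to another? A convention is needed before any energy is quoted: barriers are counted from the minimum at the reactant end of the path; unless something else is named they are given in electronic energy, in the gas phase, at B3LYP-D3(BJ)/def2-SVP.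

The shifts are taken up ahead of the barriers themselves. One concerns the dispersion term within the level of the geometries: at B3LYP-D3(BJ)/def2-SVP, in electronic energy, the D3(BJ) dispersion term lowers the barrier, counted from the minimum at the reactant end of the path, by 1.5 kcal/mol. The other concerns the remaining level of this study: in electronic energy in the gas phase, the change from B3LYP-D3(BJ)/def2-SVP to M06-2X/def2-TZVP//B3LYP-D3(BJ)/def2-SVP raises the barrier, counted from the minimum at the reactant end of the path, by 3.0 kcal/mol.

What this case shows is confined to three levels and one saddle point; a verdict among them lies outside its scope. For the barriers themselves, keeping the structures of the saddle point and of the minima on both sides as B3LYP-D3(BJ)/def2-SVP gave them, the barrier in electronic energy above the minimum at the reactant end of the path in the gas phase is 46.2 kcal/mol at B3LYP-D3(BJ)/def2-SVP, 47.7 kcal/mol at B3LYP/def2-SVP and 49.2 kcal/mol at M06-2X/def2-TZVP.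

The reaction energies are quoted in the same order of levels. For the level of the geometries the calculation yields a reaction energy in electronic energy between the minima at the two ends of the path at B3LYP-D3(BJ)/def2-SVP in the gas phase that comes to 3.6 kcal/mol. With the dispersion term left out there is a reaction energy in electronic energy between the minima at the two ends of the path at B3LYP/def2-SVP//B3LYP-D3(BJ)/def2-SVP in the gas phase that comes to 3.1 kcal/mol. The third entry is a reaction energy in electronic energy between the minima at the two ends of the path at M06-2X/def2-TZVP//B3LYP-D3(BJ)/def2-SVP in the gas phase that comes to 7.8 kcal/mol.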